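Which bonds have to be made and broken in `Cl[C:6]#[N+:5][O-:3].C/[N:4]=[CH:8]/CC(F)(F)F>>C[N:4]1[C:6](Cl)=[N:5][O:3][C@@H:8]1CC(F)(F)F`, and what sits at each reacting atom?

Two bonds have to be made, C6-N4 and O3-C8, and the multiple bonds C6-N5 and N4-C8 each have to give up one of their links.

As drawn, from left to right, this step is a 1,3-dipolar cycloaddition of a nitrile oxide to an imine.

Take the molecules one at a time, beginning with `[O-:3][N+:5]#[C:6]Cl`. C6 has two neighbours, a chlorine atom and N5, and the C6-N5 bond is drawn triple. N5 carries a formal plus charge and is singly bonded to O3, which carries a formal minus charge. The chlorine atom stays on C6 through the whole step, so C6 enters with that substituent already in place.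

Now the partner, `C/[N:4]=[CH:8]/CC(F)(F)F`. N4 bears a methyl group and is double-bonded to C8. C8 bears one hydrogen and a methylene group, and that methylene group carries a trifluoromethyl group. Neither atom of this double bond carries a formal charge.

The pairing can be read straight from the labels. The carbon end of the nitrile oxide, C6, is joined to the nitrogen of the imine, N4, and the oxygen end, O3, is joined to the imine carbon, C8.

The product, `C[N:4]1[C:6](Cl)=[N:5][O:3][C@@H:8]1CC(F)(F)F`, is a five-membered ring that runs N4, C6, N5, O3, C8 and back to N4. In it C6 keeps its chlorine atom and has a double bond to N5, N4-C8 drops to a single bond, and N4 keeps its methyl group. C8 now bears O3 and is a stereocentre, drawn with one configuration, and the formal charges on N5 and O3 are gone.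

Counted from the separated molecules; in this class two molecules meet at the saddle point; all at B3LYP-D3(BJ)/def2-SVP in the gas phase, the geometries and harmonic frequencies too.

The energy that vibrations keep at absolute zero, the zero-point energy, differs between starting point and saddle point: that difference is added.

2.9 kcal/mol in electronic energy, 3.7 kcal/mol with zero-point energy: a correction of +0.8 kcal/mol.

57 reactions of the class are counted: their median correction is +0.8 kcal/mol, and four of five run from +0.5 kcal/mol to +1.4 kcal/mol.

What to try on a further reaction of the class: add 0.8 kcal/mol, allow a margin of 0.6 kcal/mol; at least four cases in five stayed inside that.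

For this reaction the sum is 3.7 kcal/mol, the computed barrier 3.7 kcal/mol: a gap of 0.0 kcal/mol, inside the margin.

How often such an estimate holds was counted on some computed cases of the class; for further cases it may hold less often.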